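How far along its path does the saddle point of this step lie, and where does that put it among the steps of its class?

Let us take it slowly and begin with what the drawing carries at the reacting atoms. One partner is the nitrone `COC(=O)C[N+:5](=[CH2:4])[O-:6]`. Its C4 is a bare methylene end, with two hydrogens and a double bond to N5. N5 carries a formal positive charge, and it holds O6, which carries a formal negative charge. The third group on N5 is a methylene that bears a methyl ester, so the ester group stands one carbon away from N5 and sits on none of the reacting atoms itself. The other partner is the aldehyde `C/[CH:1]=[CH:8]/C=O`. Its double bond joins C1 and C8 and is drawn trans. C1 bears a methyl group and one hydrogen. C8 bears a formyl group and one hydrogen, so the aldehyde carbonyl stands directly next to the double bond.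

The whole reaction as drawn is `COC(=O)C[N+:5](=[CH2:4])[O-:6].C/[CH:1]=[CH:8]/C=O>>COC(=O)C[N:5]1[CH2:4][C@@H:1](C)[C@H:8](C=O)[O:6]1`. As drawn, from left to right, this step is a 1,3-dipolar cycloaddition of a nitrone to an alkene.

Now read the two sides against each other, atom by atom. Two bonds form. The new bond C4-C1 joins the methylene end of the nitrone to the carbon that bears the methyl group. The new bond O6-C8 joins the oxygen to the carbon that bears the formyl group. Nothing drawn breaks. C4-N5 drops to a single bond, and C1-C8 drops to a single bond. The formal charges on N5 and O6 are gone in the product, `COC(=O)C[N:5]1[CH2:4][C@@H:1](C)[C@H:8](C=O)[O:6]1`. There a ring runs from N5 through C4, C1, C8 and O6 back to N5. The groups stay where they were: the methyl group on C1, the formyl group on C8, and the methylene with its ester on N5. C1 and C8 each keep their hydrogen, and the drawing marks both as stereocentres.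

At the saddle point the reacting atoms form a ring of five atoms, and the shape there is exo. From that point the calculation followed the path down to both ends, one on the side of the two partners and one on the side of the product. What we want to know is how much of C4-C1 and O6-C8 has been made at the saddle point.

Energies are electronic, at B3LYP-D3(BJ)/def2-SVP in the gas phase, counted from the complex of the two partners; how far a bond has come means the share made of its change in Wiberg bond order between the path's two ends. 11.1 kcal/mol up to the saddle point, -17.6 kcal/mol from end to end of the path. The saddle point in numbers: C4-C1 1.99 Å (bond order 0.49) and O6-C8 2.35 Å (bond order 0.25). The 415 steps of its class, computed alike, have a median of 39% for how far the two forming bonds have come at the saddle point, and eight of ten lie between 30% and 42%; here it is 38% on the mean: this step lies inside that span. Cut in two at their median reaction energy, -20.9 kcal/mol, these steps part so: the more downhill half has its saddle points at a median of 37%, the other half at 41%: in this class the bonds have come less far at the saddle points of the more downhill steps; this step is of the less downhill half. Three classes computed alike, in the order of their median reaction energies, each with that median and with the median of how far the bonds have come at its saddle points: a 1,3-dipolar cycloaddition of a nitrile imine to an alkene, 273 steps: -56.0 kcal/mol, 23%; this step's class, 415 steps: -20.9 kcal/mol, 39%; a loss of dihydrogen from a cyclohexa-1,4-diene to an arene, 45 steps: -3.4 kcal/mol, 47%. A next step of this step's class has 9 points to allow for around the class's median: eight of ten or more of its steps keep within that; less far the more downhill that next step is.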